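Student: In this reaction between an imine and an enol, which bonds change, and what does the saddle point look like?

Look at the drawn structures before anything else. The whole reaction is `C[N:7]=[CH2:5].C[C:9](=[CH:6]O)[CH3:3]>>C[N:7]([CH3:5])[CH:6](O)[C:9](C)=[CH2:3]`. One reactant is the imine `[CH2:5]=[N:7]C`. Its nitrogen N7 bears a methyl group and is doubly bonded to C5, a methylene end with two hydrogens. The other reactant is the enol `C[C:9]([CH3:3])=[CH:6]O`. Its carbon C6 bears the hydroxyl group and one hydrogen, and it is doubly bonded to C9. C9 bears two methyl groups, and one of them is C3 with the hydrogen H3.

Now compare with the product `[CH2:3]=[C:9](C)[CH:6](O)[N:7](C)[CH3:5]`. C5-H3 forms and N7-C6 forms, while C3-H3 breaks. C3-C9 rises to a double bond, C9-C6 drops to a single bond, and C5-N7 drops to a single bond. In the product C6 bears both the hydroxyl group and a dimethylamino group, and C3 is a terminal methylene. At the transition state the reacting atoms form a ring of six atoms.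

What would one expect from the structures alone? The forecaster reasoned that the hydroxyl group on C6 makes the enol electron-rich and weakens the allylic bond to H3, so that the hydrogen transfer should be eased. It thought that C5 is the electrophilic end of the imine and would accept H3 in a hydride-like way. The forecaster judged C6 to be not yet strongly electrophilic toward the lone pair on N7. It therefore expected a short C5-H3 contact and a long N7-C6 contact at the saddle point, with the hydrogen transfer the more advanced of the two. The forecaster mistakenly argued that a carbon-nitrogen enophile should give away less energy than a carbonyl one, and it expected this to keep the barrier up; in fact an imine, with its weaker π bond, generally gives away more energy than a carbonyl compound does in the matching reaction.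

The RGD1 data set gives the saddle point and the energies: electronic energies at B3LYP-D3/TZVP in the gas phase, each side as the set optimised it, each molecule on its own. Ours, on the set's geometries, are the bond orders (Wiberg, IAO basis) and the IAO charges, at B3LYP-D3(BJ)/def2-SVP. The set assigned the saddle point to this reaction with a trained classifier, and it reports no path followed from it at a DFT level.

The optimised saddle point has lengths of 1.73 Å for C5-H3 and 1.53 Å for N7-C6 and 1.23 Å for C3-H3 at the transition state. For the new bond to hydrogen, the forecast of 1.35 Å for C5-H3 was 0.38 Å too short. The forecast of 2.10 Å for N7-C6 was 0.57 Å too long. How far has each bond come? On the bond orders, C5-H3 has made 28% of its change in bond order, and N7-C6 has made 86% of its change in bond order. The breaking bond can be set beside them: C3-H3 has made 29% of its change in bond order. Concerning the two forming bonds, the blind forecast that C5-H3 would be further along than N7-C6 at the transition state does not hold: at the transition state, N7-C6 is further along than C5-H3. As to where the saddle point stands between the two sides, the saddle point is central.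

Now the energies. The calculation finds a 33.9 kcal/mol barrier above the separate reactants. On that height, the blind forecast of 28.0 kcal/mol for the barrier was 5.9 kcal/mol too low. Comparing the two sides gives a reaction energy of -13.7 kcal/mol. The way back meets a reverse barrier of 47.6 kcal/mol above the product.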